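Begin with what the forecaster could see, and what it could not. It had the drawn molecules, the list of bonds that change, the level of theory and the medium. It had no energy, no length and no charge from the calculation. Here is the step as it was drawn: `N#C[C:8]1(C#N)[CH2:7][N:4]1c1cc(F)cc(F)c1>>N#C[C-:8](C#N)[N+:4](c1cc(F)cc(F)c1)=[CH2:7]`.

The step drawn here, read from left to right, is a ring opening of an aziridine to an azomethine ylide.

Read the left-hand side with me. The molecule holds a three-membered ring. Its ring atoms are C8, C7 and N4. C8 carries two cyano groups, C7 is a methylene carbon, and N4 bears a difluorophenyl group. Now read the right-hand side. The ring is open, C8-C7 breaks, and N4-C7 gains double-bond character. N4 has a formal positive charge and C8 a formal negative one. One bond breaks and none forms.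

What would you make of that from the drawing alone? The forecaster reasoned that the two cyano groups on C8 should spread the negative end of the open form over both nitrile groups. It mistakenly expected the aryl ring on N4 to help delocalise the positive charge at nitrogen; no resonance form carries that charge into the ring. The forecaster concluded that the barrier should be moderate, and low for an aziridine.

And where on the path should the transition state lie? The forecaster argued that a charge-separated product with nothing around it to help should sit above the reactant. The forecaster inferred that the transition state would be late and would resemble the product. It expected C8-C7 to be long at that point, stretched beyond a normal single bond and toward the separation in the open ylide.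

Now to the calculation, and you start with the energies. Barriers are counted from the reactant at its lowest located minimum; unless something else is named they are given in electronic energy, in the gas phase, at ωB97M-V/def2-TZVP//B3LYP-D3(BJ)/def2-SVP. For the step as a whole, the calculation has a reaction energy of 8.7 kcal/mol in electronic energy between the separate, relaxed molecules of the two sides at ωB97M-V/def2-TZVP//B3LYP-D3(BJ)/def2-SVP in the gas phase. How high is the climb? It comes out as a barrier of 33.3 kcal/mol in electronic energy above the reactant at its lowest located minimum at ωB97M-V/def2-TZVP//B3LYP-D3(BJ)/def2-SVP in the gas phase. The blind forecast of 26.0 kcal/mol for the barrier in electronic energy above the reactant at its lowest located minimum at ωB97M-V/def2-TZVP//B3LYP-D3(BJ)/def2-SVP in the gas phase lies 7.3 kcal/mol under the calculated value.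

Next, go to the top of that climb. The optimised structure there has a single imaginary frequency of 454i cm-1. The path has a single stage.

What about the breaking bond? You begin with C8-C7 at 1.52 Å at the reactant end of the path and arrive at C8-C7 at 2.02 Å at the transition state. The forecast of 2.15 Å for C8-C7 is 0.13 Å longer than the calculated value and counts as a hit.

How far have the bonds come? By bond order is meant the Wiberg bond order in the IAO basis, by charge the IAO charge, at B3LYP-D3(BJ)/def2-SVP. The structure carries a C8-C7 bond order of 0.51 at the transition state, alongside an N4-C7 bond order of 1.23. Look at the two carbons as well. The pair for one is 0.05 e on C8 at the reactant end of the path and -0.03 e on C8 at the transition state. The pair for the other is -0.12 e on C7 at the reactant end of the path and -0.10 e on C7 at the transition state. Back to the breaking bond: C8-C7 stands at 58% of its change in bond order. As to where on the path this structure stands, the blind forecast that the transition state would be late does not hold: this is a central transition state.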